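`[N+](c1[c:2]([O-:5])ncc(-c2onc(-c3ccc(Oc4ccc(cc4)C(F)(F)F)cc3)n2)c1)([O-])=O.c1cc(F)ccc1[CH2:1][Br:8]`

O5-C1 has to form and C1-Br8 has to break; I read both off `[N+](c1[c:2]([O-:5])ncc(-c2onc(-c3ccc(Oc4ccc(cc4)C(F)(F)F)cc3)n2)c1)([O-])=O.c1cc(F)ccc1[CH2:1][Br:8]>>c1(-c2cc([c:2]([O:5][CH2:1]c3ccc(F)cc3)nc2)[N+]([O-])=O)nc(-c2ccc(Oc3ccc(C(F)(F)F)cc3)cc2)no1.[Br-:8]`. In kind, the step is a displacement of halide from an alkyl halide by an aryloxide. I take the partners one by one. The substrate holds a six-membered ring with one nitrogen. O5 carries the negative charge and is bonded to C2, a member of that ring. The neighbours of C2 are the ring nitrogen and the ring carbon that bears the nitro group. Elsewhere on the six-membered ring stands a five-membered ring with two nitrogens and one oxygen. Beyond that come a phenyl ring, an ether oxygen and a second phenyl ring, which carries a trifluoromethyl group. Now the other partner. C1 is a methylene carbon. It bears Br8 and a phenyl ring, and the fluorine stands on that ring opposite C1. In the products, O5 links C2 to C1, and Br8 stands alone as bromide.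

So what do the two bonds look like at the saddle point? How close are O5 and C1 there, and how far has Br8 gone from C1? I begin with the reactant side. The fluorobenzyl bromide has C1-Br8 of length 1.98 Å at the path's start. The saddle point has lengths of 1.93 Å for O5-C1 and 2.60 Å for C1-Br8 in the transition state. On the product side, the computation shows an O5-C1 distance of 1.46 Å at the path's end.

Lengths alone leave me with a question about bonding. For that question, GFN2-xTB provided the Wiberg bond orders and the charges. How much bonding do the two reacting bonds hold at the transition state? The computed structure shows O5-C1 with a bond order of 0.35 in the transition state and C1-Br8 with a bond order of 0.42. And the bond that ties O5 to the ring? I read C2-O5 with a bond order of 1.46.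

Which partner gives electrons? The substrate has given up charge at the saddle point, and the fluorobenzyl bromide has taken up charge at the transition state. How do the oxygen and the bromine line up across C1? The computed structure has an angle O5-C1-Br8 of 166° in the transition structure.

That leaves the cost. How high is this step? The structures and energies rest on OrbMol v2 (a neural network potential). One note on the energy: gas-phase free energy (low modes after Grimme, 298 K, 1 atm) is meant, measured from the complex of the two partners, where nothing else is named. The calculation has this step at a barrier of 21.0 kcal/mol. The path was followed from one initial conformer. The potential approximates ωB97M-V/def2-TZVPD.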